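A: Look first at what sits around the reacting atoms in `[H]/N=[CH:6]\[C:8](C)=[C:7](\O)[O:3]C`. C6 is an imine carbon with one hydrogen on it, and its nitrogen carries a hydrogen too. C8 is bonded to C6, bears a methyl group and is double-bonded to C7. C7 bears a hydroxyl group and O3, and O3 carries a methyl group.

B: Which bonds have to change?

A: C6-O3 forms, C8-C6 breaks and C7-O3 breaks. C7-C8 is drawn double in the reactant and triple in `CC#CO`.

B: And which atoms change partners?

A: O3 and its methyl group leave C7 for C6, which gives `[H]/N=[CH:6]\[O:3]C`. C6 keeps its nitrogen. C7 keeps its hydroxyl group and C8 keeps its methyl group. At the transition state the reacting atoms C6, C8, C7 and O3 form a ring of four atoms.

B: What would one expect from these structures, before any numbers?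

A: The forecaster reasoned that a four-centre shift would have no good orbital pathway. It expected a further burden from a hydroxyl group on a triple bond. It also expected a burden from tearing conjugated double bonds apart. The forecaster reasoned that all of this would weigh on the barrier.

B: And the sequence of the bonds?

A: The forecaster judged C6 to be electrophilic and O3 to be a donor oxygen. It expected the approach of O3 toward C6 to start the motion. C8-C6 should lengthen decisively only once that new contact was well developed. The forecaster reasoned that the methyl group and the hydroxyl group would help the developing triple bond only when C8-C6 was nearly gone. The forecaster concluded that C6-O3 would change earlier than C8-C6.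

B: Where would that put the transition state, and how many stages would the path have?

A: The forecaster pictured a transition state with the carbon-carbon bond already stretched and the triple bond not yet formed. Such an arrangement should lie late along the path. The forecaster concluded that the path would run in two stages, with bond formation ahead of cleavage.

B: Then take me along the path. What do the numbers count from?

A: Barriers are counted from the minimum at the reactant end of the path; unless something else is named they are given in electronic energy, in the gas phase, at B3LYP-D3(BJ)/def2-SVP. Bond orders are Wiberg bond orders in the IAO basis.

B: What do the three bonds look like at the first point you would pick?

A: Among the reacting atoms, at 25% of the stretch of the path in which the bonds change the electronic energy at B3LYP-D3(BJ)/def2-SVP in the gas phase is 20.2 kcal/mol above the minimum at the reactant end of the path, with C6-O3 at 2.36 Å (bond order 0.04), C8-C6 at 1.49 Å (0.98), C7-O3 at 1.38 Å (0.99).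

B: How high is the top of the climb?

A: The transition state gives a barrier of 94.6 kcal/mol in electronic energy above the minimum at the reactant end of the path at B3LYP-D3(BJ)/def2-SVP in the gas phase. The same saddle point carries a barrier of 96.2 kcal/mol in electronic energy above the minimum at the reactant end of the path at ωB97M-V/def2-TZVP//B3LYP-D3(BJ)/def2-SVP in the gas phase. The blind forecast of 52.0 kcal/mol for the barrier in electronic energy above the minimum at the reactant end of the path at B3LYP-D3(BJ)/def2-SVP in the gas phase came out 42.6 kcal/mol too low.

B: Where on the stretch does that saddle point lie?

A: The transition state lies at 74% of the stretch of the path in which the bonds change.

B: What does the ring look like there?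

A: Read the same three bonds again: at 74% of the stretch of the path in which the bonds change the electronic energy at B3LYP-D3(BJ)/def2-SVP in the gas phase is 94.6 kcal/mol above the minimum at the reactant end of the path, with C6-O3 at 1.58 Å (bond order 0.67), C8-C6 at 1.70 Å (0.65), C7-O3 at 2.04 Å (0.24). At the transition state, C8-C6 is less advanced than C6-O3, and at the transition state, C8-C6 is less advanced than C7-O3. The blind forecast that the transition state would be late holds: judged by how far the bond changes have come, the transition state is late.

B: Do the bonds change together or one after the other?

A: For the two bonds that break, along the path C7-O3 changes before C8-C6. On the sequence, the blind forecast that C6-O3 would change before C8-C6 along the path has the numbers leaning its way: they put C6-O3 ahead, though not by enough on every measure for a firm call. The forecast that the path would run in two stages does not hold: the path has a single stage.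

B: What is there to see on the far side of the saddle point?

A: Among the same atoms, at 98% of the stretch of the path in which the bonds change the electronic energy at B3LYP-D3(BJ)/def2-SVP in the gas phase is 69.7 kcal/mol above the minimum at the reactant end of the path, with C6-O3 at 1.39 Å (bond order 0.97), C8-C6 at 2.19 Å (0.13), C7-O3 at 2.39 Å (0.02). The point at 98% of that stretch is not the path's end: its energy stands 33.0 kcal/mol above the minimum at the product end of the path. The calculation gives a reaction energy of 36.7 kcal/mol in electronic energy between the minima at the two ends of the path at B3LYP-D3(BJ)/def2-SVP in the gas phase.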